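`O=[S@@:3]1[CH2:6][C:8](c2ccc(Br)cc2)=[CH:7][CH2:9][O:5]1`

The bonds at issue are C6-S3, C9-O5, C6-C8, C7-C9, O5-S3 and C8-C7, in the step drawn as `O=[S@@:3]1[CH2:6][C:8](c2ccc(Br)cc2)=[CH:7][CH2:9][O:5]1>>O=[S:3]=[O:5].Brc1ccc([C:8](=[CH2:6])[CH:7]=[CH2:9])cc1`. The step drawn here, read from left to right, is a retro-hetero-Diels-Alder loss of sulfur dioxide from a sultine to a diene.

What does the reactant look like? It is a six-membered ring, and read round the ring its atoms are S3, C6, C8, C7, C9 and O5. S3 carries an exocyclic oxygen by a double bond and is drawn with a defined configuration. Its two ring neighbours are C6, a methylene carbon, and O5, the ring oxygen. O5 is joined in turn to C9, a second methylene carbon.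

What sits on the carbon chain of the ring? C8 and C7 are joined by the one double bond within the ring. C8 carries a bromophenyl group, with the bromine para to the aryl carbon attached to C8. C7 carries one hydrogen. This aryl group is the only substituent on the chain; C6, C7 and C9 otherwise bear hydrogen alone.

Which bonds are lost? Two ring bonds break: C6-S3, between carbon and sulfur, and C9-O5, between carbon and oxygen. The ring is open at both of these places, and the four carbons C6, C8, C7 and C9 are parted from S3 and O5.

What is new in the products? C6-C8 rises to a double bond, C7-C9 rises to a double bond, and C8-C7 drops to a single bond. The chain is now a diene with C6 and C9 as its two methylene ends and the bromophenyl group on C8. O5-S3 rises to a double bond, and S3 with its two oxygens is sulfur dioxide.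

The geometries come from B3LYP-D3(BJ)/def2-SVP; the barriers, electronic energies in the gas phase, count from the reactant at its lowest located minimum. The transition state computed for this step is the exo one; the endo one lies lower in energy.

The barrier of this step: 26.1 kcal/mol at M06-2X/def2-TZVP; 25.5 kcal/mol at ωB97M-V/def2-TZVP; the move, -0.6 kcal/mol.

For that change the class's median is -0.1 kcal/mol over 82 steps computed alike; eight of ten lie between -0.9 kcal/mol and +0.4 kcal/mol; this step lies inside that span.

Between M06-2X/def2-TZVP and ωB97M-V/def2-TZVP the class's median move is small, -0.1 kcal/mol: on a next step of this class computed alike it is the allowance that counts: 0.8 kcal/mol around the barrier at M06-2X/def2-TZVP with the median added, as in eight of ten or more of these steps.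

For this step too the sum came within the allowance: 26.0 kcal/mol, 0.5 kcal/mol from its barrier at ωB97M-V/def2-TZVP; without the median added the miss is 0.6 kcal/mol; this step is itself among the 82 steps counted.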